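`C/[CH:4]=[NH+:9]\[C-:8](C)N.C[CH3:1]`

On the reacting atoms as drawn sit a methyl group and a hydrogen at C4, a methyl group and an amino group at C8, and a methyl group at C1, in the step `C/[CH:4]=[NH+:9]\[C-:8](C)N.C[CH3:1]>>C[CH2:4][NH:9][C:8](C)(N)[CH2:1]C`. The steps of one class all share one pattern of changing bonds between the same elements; in this step a carbon-carbon bond forms, a carbon-hydrogen bond forms, a carbon-hydrogen bond breaks and a carbon-nitrogen double bond becomes a single bond; the members are steps that start from two molecules, taken from a public data set and computed anew. Membership goes by the changing bonds and by which of them share an atom, not by what else the molecules bear; the largest member has 10 non-hydrogen atoms. One molecule is an open-chain azomethine ylide built on the atoms C4, N9 and C8. A double bond joins C4 to N9, and N9 bears a hydrogen and the formal positive charge. A single bond joins N9 to C8, and C8 bears the formal negative charge. The other molecule is ethane, which carries no formal charge; C1 is one of its two carbons, and H1 is one of the three hydrogens on C1. The new bond C8-C1 forms between that carbon and the negatively charged end of the ylide. C1-H1 breaks and C4-H1 forms in the same step, which places H1 on the other end of the ylide. The carbon-nitrogen double bond at C4 drops to a single bond. The product is a neutral amine: C8 bears an ethyl group through C1, and C4, now holding the former H1, is part of an ethyl group on N9. The geometries come from B3LYP-D3(BJ)/def2-SVP; the barriers, electronic energies in the gas phase, count from the separated molecules. The barrier of this step: 33.3 kcal/mol at M06-2X/def2-TZVP; 31.3 kcal/mol at ωB97M-V/def2-TZVP; the move, -2.0 kcal/mol. Eight of ten of the 78 steps of its class computed alike show a move between -1.8 kcal/mol and -0.5 kcal/mol, with a median of -1.2 kcal/mol: this step lies under the lower end of that span. What carries over to a next step computed alike is the barrier at M06-2X/def2-TZVP plus the class's median, with an allowance of 0.7 kcal/mol, as an estimate of the barrier at ωB97M-V/def2-TZVP: of the steps counted, eight of ten or more bear that out. On this step itself the barrier at M06-2X/def2-TZVP lies 2.0 kcal/mol from the one at ωB97M-V/def2-TZVP; the median added brings it to 32.1 kcal/mol, 0.8 kcal/mol away: outside the allowance. This step is itself among the 78 steps counted.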